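Which bonds change, and between which labelled atoms, in `C=[C:4]1C[N:2](C)[C:9](=O)[O:7]1>>C=[C:4]1C[N:2]1C.O=[C:9]=[O:7]`?

The ring of reacting atoms at the saddle point has four members: N2, C4, O7 and C9. A carbon-nitrogen bond forms, a carbon-nitrogen bond breaks, a carbon-oxygen bond breaks and a carbon-oxygen single bond becomes a double bond: this pattern the step shares with the other members of its class, steps that start from one molecule, all from two public data sets, all recomputed at one level. For the class it counts which bonds change and which of them share an atom, nothing else in the molecule; no member has more than 10 non-hydrogen atoms.

The reactant is a cyclic carbamate with a five-membered ring made of C4, a methylene carbon, N2, C9 and O7. C4 carries an exocyclic carbon-carbon double bond to a terminal methylene group and is bonded to O7. N2 carries a methyl group and is bonded to C9. C9 carries a doubly bonded oxygen and is also bonded to O7.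

C4-O7 breaks, and N2-C9 breaks. These two changes open the five-membered ring on both sides of the unit made of C9 and its two oxygens. N2-C4 forms, joining two atoms that the ring methylene carbon separates in the reactant. C9-O7 rises to a double bond.

What is new in the amine product is a three-membered ring of N2, C4 and the methylene carbon, in which N2 bears its methyl group and C4 its exocyclic double bond. The second product is carbon dioxide, in which C9 bears two double bonds to oxygen.

In this class one molecule passes through the saddle point; level, geometries and harmonic frequencies: B3LYP-D3(BJ)/def2-SVP, gas phase; both barriers count from the minimum at the reactant end of the path. Vibrations keep half a quantum each even at absolute zero: the zero-point energy; its change on the way to the saddle point goes into the barrier. In electronic energy the barrier is 80.4 kcal/mol, with zero-point energy 77.5 kcal/mol: this step's correction comes to -2.9 kcal/mol. Four in five of 123 counted steps of the class show a correction from -2.9 kcal/mol to -1.2 kcal/mol, median -1.9 kcal/mol; this step's correction lies at the lower end of that range. On a further step of the class take 1.9 kcal/mol off the electronic barrier and keep a margin of 1.0 kcal/mol: that held in at least four of five counted steps. Here: 78.5 kcal/mol with the median correction, 77.5 kcal/mol by the calculation: 1.0 kcal/mol apart, inside the margin.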